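Look at the board: `CC[CH:8](N)[NH:11][CH3:7]>>CC[C-:8](N)[NH+:11]=[CH2:7].[H][H]` is the first reaction, and `[H]/N=C\[CH:3]([O:2][CH2:4]C)[NH:12]C>>[H]/N=C\[CH:3]=[O:2].C[NH:12][CH2:4]C` is the second reaction. They share no molecule, and you will read each one off its drawing in turn.

Start with the first reaction. One molecule goes in, `CC[CH:8](N)[NH:11][CH3:7]`. Its backbone is a three-carbon chain, and the end carbon of that chain is C8. You see four things on C8: an ethyl group, a free amino group, the hydrogen H8, and the nitrogen N11. N11 is a secondary amine nitrogen; it holds one hydrogen of its own and a methyl group whose carbon is C7, and H7 is one of the three hydrogens on C7. C8 sits between two nitrogens, and C7 and C8 are both neighbours of N11. What changes? C8-H8 breaks, C7-H7 breaks, and H8-H7 forms. The two hydrogens leave two carbons that are one nitrogen apart, and they leave joined to each other, `[H][H]`. What stays is `CC[C-:8](N)[NH+:11]=[CH2:7]`. In that drawing C7 is a methylene group with a double bond to N11, N11 carries a positive formal charge and still its own hydrogen, and C8 carries a negative formal charge along with its ethyl and amino groups. Every carbon and nitrogen keeps the neighbours it had at the start.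

Each barrier is counted from the minimum at the reactant end of the path; all stand at ωB97M-V/def2-TZVP on geometries from B3LYP-D3(BJ)/def2-SVP in the gas phase. Temperature 298.15 K; zero-point and thermal terms from a frequency calculation at B3LYP-D3(BJ)/def2-SVP. For the first reaction, in kcal/mol: 69.3 in electronic energy, 64.0 with zero-point energy, 63.7 as an enthalpy, 65.1 as a free energy (harmonic, 1 atm), 64.7 as a free energy (low modes after Grimme, 1 M).

Turn now to the second reaction. Again one molecule goes in, `[H]/N=C\[CH:3]([O:2][CH2:4]C)[NH:12]C`. The centre is C3, a carbon with one hydrogen and three different groups. One is an imine carbon, doubly bonded to a nitrogen that bears a hydrogen. Another is an ethoxy group: O2 joins C3 to C4, and C4 is the methylene carbon of the ethyl group. The third is a methylamino group, bound to C3 through N12, which has a methyl group and one hydrogen. Which bonds change here? C4-N12 forms, C4-O2 breaks, N12-C3 breaks, and C3-O2 rises to a double bond. Trace the atoms with your finger, C3 to O2 to C4 to N12 and back to C3, and you have the ring of four atoms that the reacting atoms form at the transition state. The ethyl group passes from oxygen to nitrogen, and the nitrogen lets go of C3 in the same step. Two molecules come out. One is `[H]/N=C\[CH:3]=[O:2]`, where C3 is now an aldehyde carbon next to the untouched imine group. The other is `C[NH:12][CH2:4]C`, a secondary amine in which N12 holds its old methyl group, its hydrogen and the newly arrived ethyl group through C4. Every hydrogen ends on the atom where it began.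

The barrier of the second reaction, kind by kind, in kcal/mol: 72.6 (electronic energy), 70.0 (with zero-point energy), 69.8 (enthalpy), 70.7 (free energy, harmonic, 1 atm), 70.5 (free energy, low modes after Grimme, 1 M). A move of the standard state from 1 atm to 1 M changes neither free-energy barrier: one species goes in and one saddle point comes out in each reaction. The low modes' treatment after Grimme moves the first reaction's barrier by about -0.4 and the second's by about -0.3 kcal/mol in the last step, apart from the standard state.

Now put the two drawings next to each other. Both starting molecules are open chains with a central carbon that bears one hydrogen and two heteroatoms: two nitrogens in the first reaction, an oxygen and a nitrogen in the second reaction. Both contain a secondary amine nitrogen with a methyl group. In much else they part ways. The starting molecule of the second reaction has an imine group and an ether oxygen, and the starting molecule of the first reaction has neither. In the first reaction a hydrogen molecule departs and the remaining fragment is drawn with separated formal charges; in the second reaction both products are drawn neutral, an aldehyde and an amine. In the first reaction the skeleton of carbons and nitrogens stays connected; in the second reaction it is cut at the central carbon and an ethyl group changes its partner.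

Set the two lists of changing bonds next to each other and you find that in the first reaction a hydrogen is among the atoms whose bonds form or break, in the second reaction none is; both start from one molecule and end as more than one. Comparing the release of a hydrogen molecule with the ethyl transfer, the calculation finds that the second reaction's barrier is the higher in both: by 3.3 kcal/mol in electronic energy and by 5.8 kcal/mol in free energy (low modes after Grimme, 1 M), a gap wider by 2.5 kcal/mol. Now place the departure of H8 and H7 among reactions of its own kind: -5.3 kcal/mol is the first reaction's zero-point step; the 184 reactions from one molecule, where two hydrogens leave carbon as a hydrogen molecule, have a median of -6.3, with the first tenth at -7.2 and the last at -5.0 kcal/mol: it lies between the two tenths. The ethyl transfer around C3, O2, C4 and N12 has a family too: among the 2,894 reactions from one molecule with no hydrogen among the atoms whose bonds form or break, whose changing bonds close a ring of four, the zero-point step has a median of -1.9 and its first and last tenth at -3.3 and -0.8 kcal/mol: the second reaction's, -2.6 kcal/mol, lies between these two tenths. Side by side, for the amine that gives up two hydrogens and the ether that passes on its ethyl group, zero-point energy shifts the first reaction's barrier by -5.3 and the second reaction's by -2.6 kcal/mol; 2.7 kcal/mol lies between the two steps, and the lower one is the first reaction's. Count the bonds to hydrogen off each starting drawing, twelve in either molecule, and set the count beside the computed one: the first reaction has twelve modes above 2,500 cm-1 in the reactant and ten at the saddle point; the second has twelve and twelve; in both the first count equals the number of bonds to hydrogen atoms. Keep C8-H8 and C7-H7 in view, the two bonds to hydrogen that break: the modes above 2,500 cm-1 move the first reaction's barrier by -7.8 and the second's by +0.2 kcal/mol: the first reaction's part is the lower by 8.0 kcal/mol; all other modes together move the first's by +2.5 and the second's by -2.8 kcal/mol. Our pair of an amine that sheds hydrogen and an ether that hands on its ethyl group has company: as in 78 of 100 pairs of this kind, the reaction with a hydrogen among the atoms whose bonds form or break has the lower zero-point step. The modes above 2,500 cm-1 are the stretches of the bonds to hydrogen; in the first reaction the two bonds to hydrogen that break have no such stretch at the saddle point, and these stretches' zero-point energy comes off the barrier.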